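In the reaction as drawn, `Clc1ccccc1-[c:9]1[n:4][n:10][cH:11][n:7][n:5]1.C[C:6]#[CH:1]>>C[C:6]1=[CH:1][C@:9]2(c3ccccc3Cl)[N:4]=[N:10][C@H:11]1[N:7]=[N:5]2`, the ring carbon C9 carries an ortho-chlorophenyl group and the ring carbon C11 carries a hydrogen, while the alkyne carbon C6 carries a methyl group and the terminal alkyne carbon C1 carries a hydrogen. As drawn, from left to right, this step is a Diels-Alder reaction of an azine with an alkyne. The azine is a tetrazine, a six-membered ring of four nitrogen atoms and two carbon atoms, running C9, N4, N10, C11, N7, N5 and back to C9. Its two carbons stand para to one another, and its nitrogens lie in two adjacent pairs, N4 with N10 and N5 with N7. The alkyne is propyne, with C1-C6 as its triple bond. Two bonds form: C9-C1 joins the carbon with the chlorophenyl group to the terminal alkyne carbon, and C11-C6 joins the ring carbon with the hydrogen to the alkyne carbon with the methyl group. C1-C6 is a double bond in the product. In the former azine ring, C9-N4, C9-N5, N7-C11 and N10-C11 each drop to a single bond, and N4-N10 and N5-N7 each rise to a double bond. The product is a bicycle with C9 and C11 as bridgeheads, linked by three bridges of two atoms each. C9 now bears the chlorophenyl group, N4, N5 and C1, and C11 bears its hydrogen, N7, N10 and C6.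
The class here is one where two molecules meet at the saddle point; the barriers stand above the separated molecules, and B3LYP-D3(BJ)/def2-SVP supplied energies, geometries and harmonic frequencies, for ideal gases at 298.15 K, 1 atm each. A free energy of activation holds more than the electronic barrier: the changes in zero-point energy and thermal enthalpy, and the entropy change times minus the temperature. The correction of +13.9 kcal/mol carries this step's electronic barrier, 11.6 kcal/mol, to the barrier in free energy, 25.5 kcal/mol. The entropy term alone comes to +13.4 kcal/mol: at the saddle point two molecules move as one unit, and free motion has turned into vibration. Among 182 steps of this class the correction runs from +12.5 kcal/mol to +16.4 kcal/mol in four cases of five, with +14.5 kcal/mol as its median; the step told here lies inside that range. To estimate a further step of this class, add 14.5 kcal/mol to its electronic barrier and expect to be within 2.0 kcal/mol, as for at least four in five counted steps. Checked on this step itself: 26.1 kcal/mol from the rule, 25.5 kcal/mol from the calculation, a distance of 0.6 kcal/mol, inside the margin.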